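Student: How close can somebody come to the barrier and the transition state of this step from the structures alone, and in which direction does the estimate miss?

Tutor: Let us begin with what the forecaster could see. It had the two structures, the bonds that change, the level, the medium and the question, while every computed number stayed hidden from it. Here is the drawing that it worked from: `C[C:7](C)=[S+:2][O-:4].C[C:8]#[C:9]c1ccc(Cl)cc1>>C[C:7]1(C)[S:2][O:4][C:8](C)=[C:9]1c1ccc(Cl)cc1`. The step drawn here, read from left to right, is a 1,3-dipolar cycloaddition of a sulfine (a thiocarbonyl oxide) to an alkyne. Partner A is `C[C:7](C)=[S+:2][O-:4]`, which bears S2, O4 and C7, and partner B is `C[C:8]#[C:9]c1ccc(Cl)cc1`, which bears C8 and C9.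

Read the left side slowly. C7 carries two methyl groups and is drawn double to S2, which bears a formal positive charge, and O4 hangs on S2 with a formal negative charge. On the alkyne, C8 carries a methyl group and C9 carries the chlorophenyl ring, and the two are joined by a triple bond. On the right a ring of five atoms has closed, running through C7, S2, O4, C8 and C9. The two new bonds are C7-C9 and O4-C8. C7-S2 drops to a single bond, and C9-C8 is drawn double in the product.

The forecaster reasoned that the alkyne carries no strongly polarizing group and that charge transfer would make no large contribution. It expected an extra cost at the meeting of the two methyl groups on C7 with the aryl ring on C9. The forecaster thought the sulfine a weak dipole, because the charge on O4 would be spread onto sulfur. The forecaster concluded that the climb would be that of a reluctant reaction, and it fixed on a figure for the barrier.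

For the lengths, the forecaster pictured O4 as the smaller and more charge-rich end of the dipole, and it expected O4-C8 to be the more advanced bond. The aryl ring on C9 should help while O4 attacks C8. The forecaster reasoned that a forming carbon-carbon bond would be longer than a carbon-oxygen one, and it expected C7-C9 to stay the longer of the two. The forecaster pictured a transition state central between the complex and the product.

Now let us open the calculation. It locates a saddle point with a single imaginary frequency of 426i cm-1, and the path runs in one stage. The bond between the two carbons at the saddle point comes with a C7-C9 distance of 2.39 Å at the transition state; the forecast of 2.30 Å for C7-C9 came out 0.09 Å too short, which counts as a hit. The bond from oxygen to the alkyne comes with an O4-C8 distance of 1.98 Å. The forecast of 2.05 Å for O4-C8 came out 0.07 Å too long, which counts as a hit. The product end of the path has a C7-C9 distance of 1.53 Å at the product end of the path and an O4-C8 distance of 1.36 Å.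

Lengths alone do not tell us how far the bonding has gone, so we turn to bond orders. Bond orders are Wiberg bond orders in the IAO basis and charges are IAO charges, at B3LYP-D3(BJ)/def2-SVP. The saddle point has a bond order of 0.27 for C7-C9 at the transition state and a bond order of 0.37 for O4-C8. The bonds of the two partners stand at a bond order of 1.31 for C7-S2, a bond order of 1.10 for S2-O4 and a bond order of 2.33 for C9-C8. C7-C9 has covered 28% of the way to its product bond order, and O4-C8 has covered 35% of the way to its product bond order. The two forming bonds have made 31% of their change in bond order on average. The blind forecast that the transition state would be central does not hold: this is an early transition state.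

On the frontier orbitals of the partners, the gap from the HOMO of partner A to the LUMO of partner B at B3LYP-D3(BJ)/def2-SVP, 5.3 eV, is larger than the gap from the HOMO of partner B to the LUMO of partner A at B3LYP-D3(BJ)/def2-SVP, 4.5 eV.

That leaves the energies. Energies are given in free energy (low modes after Grimme, 1 M) at PBE0-D3(BJ)/def2-TZVP//B3LYP-D3(BJ)/def2-SVP in the gas phase, unless something else is named, and a barrier is counted from the complex of the two partners. Across the whole path the calculation has a -33.2 kcal/mol reaction energy in free energy (low modes after Grimme, 1 M) between the minima at the two ends of the path at PBE0-D3(BJ)/def2-TZVP//B3LYP-D3(BJ)/def2-SVP in the gas phase. Next comes the cost of distorting the partners: the electronic distortion energy of partner A at B3LYP-D3(BJ)/def2-SVP in the gas phase, 14.7 kcal/mol, is larger than that of partner B, 13.6 kcal/mol. Finally, the climb that your question began with: the barrier in free energy (low modes after Grimme, 1 M) above the complex of the two partners in the gas phase, always with the saddle point and the minima on both sides as optimised at B3LYP-D3(BJ)/def2-SVP, comes to 25.7 kcal/mol at B3LYP-D3(BJ)/def2-SVP, 25.0 kcal/mol at B3LYP-D3(BJ)/6-31G(d), 33.9 kcal/mol at M06-2X/def2-TZVP, 31.5 kcal/mol at ωB97X-D/6-311+G(d,p) and 29.8 kcal/mol at PBE0-D3(BJ)/def2-TZVP. The blind forecast of 26.0 kcal/mol for the barrier in free energy (low modes after Grimme, 1 M) above the complex of the two partners at PBE0-D3(BJ)/def2-TZVP//B3LYP-D3(BJ)/def2-SVP in the gas phase came out 3.8 kcal/mol too low.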